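`COc1ccc([CH:7]=[N+:3]=[N-:2])cc1.FC(F)(F)OC[C:5]#[CH:9]>>COc1ccc([C@@H:7]2[N:3]=[N:2][CH:9]=[C:5]2COC(F)(F)F)cc1`

`COc1ccc([CH:7]=[N+:3]=[N-:2])cc1.FC(F)(F)C[C:5]#[CH:9]>>COc1ccc([C@@H:7]2[N:3]=[N:2][CH:9]=[C:5]2CC(F)(F)F)cc1`

As drawn, from left to right, either reaction is a 1,3-dipolar cycloaddition of a diazo compound to an alkyne.

The diazo partner is the same in both reactions: an aryl diazomethane, `COc1ccc([CH:7]=[N+:3]=[N-:2])cc1`, whose ring carries a methoxy group para to the diazo carbon C7. That carbon holds one hydrogen and is joined to N3, and N3 is joined to the end nitrogen N2. The reacting end of the alkyne is the same too: a terminal triple bond, C5-C9, where C9 carries the hydrogen and C5 carries a methylene carbon. In the trifluoromethoxy member the alkyne is `C#CCOC(F)(F)F`; in the trifluoromethyl member it is `C#CCC(F)(F)F`.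

Both reactions make the same two new bonds: C7-C5 forms and N2-C9 forms. C7-N3 drops to a single bond, C5-C9 drops from a triple to a double bond, and no bond breaks outright.

The one change lies in the side chain. The trifluoromethoxy group and the trifluoromethyl group each sit on the methylene carbon, and that methylene stands between the group and C5, so neither group is on a reacting atom or next to one.

The products are `COc1ccc([C@@H:7]2[N:3]=[N:2][CH:9]=[C:5]2COC(F)(F)F)cc1` and `COc1ccc([C@@H:7]2[N:3]=[N:2][CH:9]=[C:5]2CC(F)(F)F)cc1`. Each has a ring of five atoms, C7, N3, N2, C9 and C5, with a nitrogen-nitrogen double bond and a carbon-carbon double bond. C7 is now a ring carbon bearing the aryl group and its hydrogen, and C5 bears the side chain.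

Both levels use one set of geometries, optimised at B3LYP-D3(BJ)/def2-SVP; the kind of energy and the medium stay the same throughout: electronic energy, in the gas phase; for either member a barrier is the height above the separated molecules; which barrier is the lower is said only for gaps over 1.0 kcal/mol.

The trifluoromethoxy member comes to a barrier of 8.7 kcal/mol at B3LYP-D3(BJ)/def2-SVP, the trifluoromethyl member to one of 9.3 kcal/mol; at 0.6 kcal/mol apart the two are too close to call.

At ωB97M-V/def2-TZVP one finds a barrier of 12.8 kcal/mol for the trifluoromethoxy member and of 13.9 kcal/mol for the trifluoromethyl member; between the two lies a gap of 1.1 kcal/mol, the trifluoromethoxy member being the lower.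

The change from B3LYP-D3(BJ)/def2-SVP to ωB97M-V/def2-TZVP moves the trifluoromethoxy member's barrier by +4.1 kcal/mol and the trifluoromethyl member's by +4.6 kcal/mol; taken as the trifluoromethyl member's barrier less the trifluoromethoxy member's, the gap is +0.6 kcal/mol at B3LYP-D3(BJ)/def2-SVP and +1.1 kcal/mol at ωB97M-V/def2-TZVP, a move of 0.5 kcal/mol.

Taking the counted pairs of the class together, 560 pairs of 484 reactions, the same change of level moves a barrier by 3.5 kcal/mol in the median and a pair's gap by 0.4 kcal/mol, sizes without sign; eight of ten gaps move by 1.0 kcal/mol or less; of the 403 pairs with a called gap at B3LYP-D3(BJ)/def2-SVP the order is the same at ωB97M-V/def2-TZVP for 370, the other way round for 6 and too close to call for 27; the class's count takes in this pair too.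

With a further pair of the class in view, the gap at ωB97M-V/def2-TZVP is estimated as the gap at B3LYP-D3(BJ)/def2-SVP, plus or minus 1.0 kcal/mol in eight cases of ten; a barrier by itself moves by 3.5 kcal/mol in the median, at least twice as far as a gap (0.4 kcal/mol); the 1.0 kcal/mol comes from the spread of the gaps' moves and says nothing of the error of either level.

This pair's gap moves by 0.5 kcal/mol, within the allowance of 1.0 kcal/mol; at B3LYP-D3(BJ)/def2-SVP the two are too close to call; at ωB97M-V/def2-TZVP the trifluoromethoxy member has the lower barrier.

How often such an estimate holds was counted on some computed cases of the class; for further cases it may hold less often.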